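The reactant `COC[C@@H:2]([C:7](C)=[O:8])[SiH:9](C)C` is a ketone. Its carbonyl carbon C7 bears O8 and a methyl group. Next to C7 stands C2, a stereocentre that carries one hydrogen, a methoxymethyl group and a silyl group. The methoxymethyl group joins C2 through its methylene carbon, and its ether oxygen lies two bonds from C2. The silicon of the silyl group, Si9, bears two methyl groups and one hydrogen. Si9 sits on one end of the C2-C7 bond and O8 on the other.

Drawn for the E-alkene path, the change is `COC[C@@H:2]([C:7](C)=[O:8])[SiH:9](C)C>>COC/[CH:2]=[C:7](\C)[O:8][SiH:9](C)C`; drawn for the Z-alkene path, it is `COC[C@@H:2]([C:7](C)=[O:8])[SiH:9](C)C>>COC/[CH:2]=[C:7](/C)[O:8][SiH:9](C)C`. On both paths the Si9-O8 bond forms and the Si9-C2 bond breaks. C2-C7 rises to a double bond, and C7-O8 drops to a single bond. In the E-alkene `COC/[CH:2]=[C:7](\C)[O:8][SiH:9](C)C` the methoxymethyl group on C2 and the methyl group on C7 stand on the same side of the double bond. In the Z-alkene `COC/[CH:2]=[C:7](/C)[O:8][SiH:9](C)C` the methoxymethyl group stands on the side of O8. The reactant and the changing bonds are common to both paths, and this arrangement is the one difference between them.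

The forecaster judged the methoxymethyl group to be the deciding substituent. The forecaster reasoned that this group would meet an eclipsing contact with the methyl on C7 as the C2-C7 bond flattened toward a double bond. The forecaster thought that the contact on the side of O8 would be milder, because the wide angles at that oxygen would push the silyl group away from C2. The forecaster pictured the ether oxygen of the group approaching the migrating silicon, and it thought that this approach would be easier on the Z-alkene path. The forecaster expected that the Z-alkene path would have the lower barrier. The forecaster guessed a figure for that gap as well.

Unless something else is named, an energy here is an electronic energy at ωB97M-V/def2-TZVP on geometries from B3LYP-D3(BJ)/def2-SVP in the gas phase, and a barrier is counted from the reactant at its lowest located minimum. On the ordering of the two paths, the blind forecast that the Z-alkene path would have the lower barrier does not hold: the barrier in electronic energy above the reactant at its lowest located minimum at ωB97M-V/def2-TZVP//B3LYP-D3(BJ)/def2-SVP in the gas phase on the E-alkene path, 30.2 kcal/mol, is lower than that on the Z-alkene path, 32.8 kcal/mol. The blind forecast of 1.5 kcal/mol for the gap by which the Z-alkene path would lie below the other, both barriers taken in electronic energy above the reactant at its lowest located minimum at ωB97M-V/def2-TZVP//B3LYP-D3(BJ)/def2-SVP in the gas phase, came out 4.1 kcal/mol too large. Set side by side, the barrier in electronic energy above the reactant at its lowest located minimum at ωB97M-V/def2-TZVP//B3LYP-D3(BJ)/def2-SVP in the gas phase of the E-alkene path lies 2.6 kcal/mol below that of the Z-alkene path. With these two barriers, the E-alkene path is favoured over the Z-alkene path, of the paths computed.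

The next question concerns the transition states themselves and the bonds Si9-O8 and Si9-C2 that change there. Bond orders are Wiberg bond orders in the IAO basis, at B3LYP-D3(BJ)/def2-SVP. Along the reaction path, the transition state is central in both paths. Set against each other at that point, the two paths are about the same in the Si9-O8 distance, the Si9-C2 distance, the mean share of their change in bond order that the two forming and breaking bonds have made and the synchronicity, all at the transition state.

The two alkenes come next. For the step from the common reactant to each product, the reaction energy in electronic energy between the separate, relaxed molecules of the two sides at ωB97M-V/def2-TZVP//B3LYP-D3(BJ)/def2-SVP in the gas phase on the E-alkene path, -6.6 kcal/mol, is higher than that on the Z-alkene path, -9.0 kcal/mol. The same two transition states can also be read at the level of the geometries. In that second reading, the barrier in electronic energy above the reactant at its lowest located minimum at B3LYP-D3(BJ)/def2-SVP in the gas phase on the Z-alkene path, 36.7 kcal/mol, is higher than that on the E-alkene path, 33.3 kcal/mol.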